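`C[C:4](C)=[N:9][C:1](N)(O)[NH2:6]`

A: Start with the ring in which the bonds change: C4, N9, C1 and N6. At the saddle point these reacting atoms form a ring of four atoms.
B: Give me the reactant as drawn.
A: It is `C[C:4](C)=[N:9][C:1](N)(O)[NH2:6]`. C4 bears two methyl groups and is doubly bonded to N9. N9 is singly bonded to C1, and C1 carries a hydroxyl group and two amino groups, one of them N6.
B: And N6 leaves C1 for C4?
A: Yes. C1-N6 breaks and C4-N6 forms. C4-N9 drops to a single bond, and C1-N9 rises to a double bond. The product is `C[C:4](C)(/[N:9]=[C:1](/N)O)[NH2:6]`, with the amino group on the carbon that holds the two methyl groups.
B: So an amino group crosses over N9 from one carbon to the other. How high is the saddle point, and what does the step release?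
A: The convention comes before any energy: what follows is electronic energy at B3LYP-D3(BJ)/def2-SVP in the gas phase wherever nothing else is named, with each barrier counted from the minimum at the reactant end of the path.
B: Good. The barrier, then?
A: For the climb, the optimised structures yield a 47.0 kcal/mol barrier in electronic energy above the minimum at the reactant end of the path at B3LYP-D3(BJ)/def2-SVP in the gas phase.
B: And the two ends of the path?
A: Between them the calculation finds a reaction energy of -20.8 kcal/mol in electronic energy between the minima at the two ends of the path at B3LYP-D3(BJ)/def2-SVP in the gas phase.
B: That number belongs to the level of the geometries. How far does it differ when other levels are applied as single points? Begin with the one whose name is closest.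
A: That single point gives a 47.6 kcal/mol barrier in electronic energy above the minimum at the reactant end of the path at B3LYP/def2-SVP//B3LYP-D3(BJ)/def2-SVP in the gas phase.
B: The shift?
A: Set against B3LYP-D3(BJ)/def2-SVP, B3LYP/def2-SVP//B3LYP-D3(BJ)/def2-SVP moves the barrier, counted from the minimum at the reactant end of the path, by 0.6 kcal/mol, which counts as about the same, both in electronic energy in the gas phase.
B: Its reaction energy?
A: The same level comes with a reaction energy of -20.3 kcal/mol in electronic energy between the minima at the two ends of the path at B3LYP/def2-SVP//B3LYP-D3(BJ)/def2-SVP in the gas phase.
B: Now the two levels with the other basis set.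
A: One of them has a 48.1 kcal/mol barrier in electronic energy above the minimum at the reactant end of the path at M06-2X/def2-TZVP//B3LYP-D3(BJ)/def2-SVP in the gas phase.
B: Against the geometry's own level?
A: Set against B3LYP-D3(BJ)/def2-SVP, M06-2X/def2-TZVP//B3LYP-D3(BJ)/def2-SVP raises the barrier, counted from the minimum at the reactant end of the path, by 1.1 kcal/mol, both in electronic energy in the gas phase.
B: And between the minima?
A: There it shows a reaction energy of -18.2 kcal/mol in electronic energy between the minima at the two ends of the path at M06-2X/def2-TZVP//B3LYP-D3(BJ)/def2-SVP in the gas phase.
B: The remaining level?
A: Its single points lead to a 46.4 kcal/mol barrier in electronic energy above the minimum at the reactant end of the path at ωB97M-V/def2-TZVP//B3LYP-D3(BJ)/def2-SVP in the gas phase, along with a reaction energy of -17.5 kcal/mol in electronic energy between the minima at the two ends of the path at ωB97M-V/def2-TZVP//B3LYP-D3(BJ)/def2-SVP in the gas phase.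
B: What is its shift in the barrier?
A: Set against B3LYP-D3(BJ)/def2-SVP, ωB97M-V/def2-TZVP//B3LYP-D3(BJ)/def2-SVP moves the barrier, counted from the minimum at the reactant end of the path, by 0.6 kcal/mol, which counts as about the same, both in electronic energy in the gas phase.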